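I start with what is drawn. One reactant is `[CH:8]#[N+:5][O-:2]`. It is a chain of three heavy atoms. C8 carries one hydrogen and is triply bonded to N5. N5 has the formal positive charge, and O2 at the other end has the negative one. The other reactant is `C[C:6](C)=[CH2:1]`. Here C6 carries two methyl groups, and C1 is a plain methylene end with two hydrogens.

Now the product, `C[C:6]1(C)[CH:8]=[N:5][O:2][CH2:1]1`. It is a ring of five atoms as drawn. I walk round it: C6, C8, N5, O2, C1, and back to C6. Two links in that ring are new. C8-C6 forms. O2-C1 forms. So the carbon end of the three-atom chain goes to the alkene carbon with the two methyl groups, and the oxygen end goes to the methylene carbon. The bonds already there change as well. C8-N5 drops to a double bond. C6-C1 drops to a single bond. The formal charges on N5 and O2 are gone in the product.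

The reacting atoms form a ring of five atoms at the saddle point. That leaves me with questions. Where on the path does the transition state lie? How high is it? How many stages does the path have? And where do the two new bonds stand at chosen points of the path?

I need conventions before any number. For what follows, energies are given in electronic energy at B3LYP-D3(BJ)/def2-SVP in the gas phase, unless something else is named, and a barrier is counted from the complex of the two partners. Also, the bond orders are of Wiberg's kind, in the IAO basis and the charges are IAO charges.

I begin on the reactant side of the path and look at the two gaps that must close, carbon to carbon and oxygen to carbon. In the calculation, at 24% of the stretch of the path in which the bonds change the electronic energy at B3LYP-D3(BJ)/def2-SVP in the gas phase is 16.3 kcal/mol above the complex of the two partners, with C8-C6 at 2.28 Å (bond order 0.22), O2-C1 at 2.41 Å (0.17).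

Next I want the top itself. Where is it? The computed path says that the transition state comes at 31% of the stretch of the path in which the bonds change. In terms of progress, judged by how far the bond changes have come, the transition state is early.

How high is that top? The path's own level gives a barrier of 16.8 kcal/mol in electronic energy above the complex of the two partners at B3LYP-D3(BJ)/def2-SVP in the gas phase. A single-point energy on the same geometry gives a barrier of 20.2 kcal/mol in electronic energy above the complex of the two partners at ωB97M-V/def2-TZVP//B3LYP-D3(BJ)/def2-SVP in the gas phase.

Is there any resting place between the two ends? I check the form of the profile: the path has a single stage.

Then each new bond by its own midpoint. For the carbon-carbon link, C8-C6 is half changed at 43% of the stretch of the path in which the bonds change. For the oxygen-carbon link, O2-C1 is half changed at 52% of that stretch.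

Now I move to the product side. What to look at there is again the pair of new ring bonds, and where the energy stands relative to the start. On that side of the computed path, at 74% of the stretch of the path in which the bonds change the electronic energy at B3LYP-D3(BJ)/def2-SVP in the gas phase is 7.4 kcal/mol below the complex of the two partners, with C8-C6 at 1.66 Å (bond order 0.86), O2-C1 at 1.98 Å (0.68).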